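Notes for later, starting from the drawing: `FC(F)(F)[C:5]#[N+:4][O-:3].C[C:2](C)=[CH:8]c1ncco1>>C[C:2]1(C)[O:3][N:4]=[C:5](C(F)(F)F)[C@H:8]1c1ncco1`. Carbon C5 carries the trifluoromethyl group and is bonded to N4, and N4 carries the terminal oxygen O3. On the other partner, C2 bears two methyl groups, while C8 bears one hydrogen and the oxazole ring.

The step drawn here, read from left to right, is a 1,3-dipolar cycloaddition of a nitrile oxide to an alkene.

Two bonds form, C5-C8 and O3-C2. The product has a new five-membered ring of C2, O3, N4, C5 and C8. In the same step C5-N4 drops to a double bond and C8-C2 drops to a single bond.

What should the substituents do to the barrier? The forecaster reasoned that the trifluoromethyl group would make the dipole a sharply electrophilic partner. It reasoned that the two methyl groups would make C8 nucleophilic, while the oxazole ring should temper that. The oxazole ring on C8 and the methyl groups on C2 were expected to raise the barrier. For the overall energy change, the forecaster reasoned that two new sigma bonds would replace two pi bonds. It judged that the reaction would run downhill, and that the lost conjugation with the oxazole ring would cost only part of that gain.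

Time to pin down what an energy means in these notes. Unless the sentence names something else, read every energy as electronic energy at ωB97M-V/def2-TZVP on geometries from B3LYP-D3(BJ)/def2-SVP in the gas phase and every barrier as measured from the separated molecules.

The saddle point comes with an 11.8 kcal/mol barrier at ωB97M-V/def2-TZVP//B3LYP-D3(BJ)/def2-SVP in the gas phase, in electronic energy, above the separated molecules. The blind forecast of 12.0 kcal/mol for the barrier in electronic energy above the separated molecules at ωB97M-V/def2-TZVP//B3LYP-D3(BJ)/def2-SVP in the gas phase lies 0.2 kcal/mol over the calculated value and counts as a hit.

Now the same saddle point in other kinds of energy, one at a time. Zero-point energy is the vibrational energy that a molecule keeps in its lowest vibrational state. With that term included, the step has a 12.3 kcal/mol barrier at ωB97M-V/def2-TZVP//B3LYP-D3(BJ)/def2-SVP in the gas phase, in electronic energy with zero-point energy, above the separated molecules. Moving on, the next entry is an 11.9 kcal/mol barrier at ωB97M-V/def2-TZVP//B3LYP-D3(BJ)/def2-SVP in the gas phase, in enthalpy, above the separated molecules.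

The next kind of energy is the one to remember when quoting this step, and here the calculation has a 26.9 kcal/mol barrier at ωB97M-V/def2-TZVP//B3LYP-D3(BJ)/def2-SVP in the gas phase, in free energy (harmonic, 1 atm), above the separated molecules. Going from electronic energy to free energy (harmonic, 1 atm) at B3LYP-D3(BJ)/def2-SVP in the gas phase raises the barrier, counted from the separated molecules, by 15.1 kcal/mol.

Next in line is the low-mode treatment, which brings a 26.6 kcal/mol barrier at ωB97M-V/def2-TZVP//B3LYP-D3(BJ)/def2-SVP in the gas phase, in free energy (low modes after Grimme, 1 atm), above the separated molecules. The last choice is the standard state, where the step shows a 25.0 kcal/mol barrier at ωB97M-V/def2-TZVP//B3LYP-D3(BJ)/def2-SVP in the gas phase, in free energy (harmonic, 1 M), above the separated molecules. Its partner entry is a 24.7 kcal/mol barrier at ωB97M-V/def2-TZVP//B3LYP-D3(BJ)/def2-SVP in the gas phase, in free energy (low modes after Grimme, 1 M), above the separated molecules.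

That leaves where the step leads.

The path ends on a reaction energy of -48.5 kcal/mol at ωB97M-V/def2-TZVP//B3LYP-D3(BJ)/def2-SVP in the gas phase, in electronic energy, between the minima at the two ends of the path. The same minima show a reaction energy of -37.0 kcal/mol at B3LYP-D3(BJ)/def2-SVP in the gas phase, in electronic energy, between the minima at the two ends of the path. The two sides also have a reaction energy of -55.2 kcal/mol at ωB97M-V/def2-TZVP//B3LYP-D3(BJ)/def2-SVP in the gas phase, in electronic energy, between the separate, relaxed molecules of the two sides. The blind forecast of -47.0 kcal/mol for the reaction energy in electronic energy between the separate, relaxed molecules of the two sides at ωB97M-V/def2-TZVP//B3LYP-D3(BJ)/def2-SVP in the gas phase lies 8.2 kcal/mol over the calculated value.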